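`Fc1cc(F)cc([C:5]([O:6][CH2:9][CH:1]=[CH2:2])=[CH2:4])c1`

I start with the ring. Six atoms carry every change: C4, C5, O6, C9, C1, C2. In `Fc1cc(F)cc([C:5]([O:6][CH2:9][CH:1]=[CH2:2])=[CH2:4])c1` they form an open chain, from the methylene end C4 through C5 and O6 to the allyl carbons C9, C1 and C2. The difluorophenyl group hangs on C5 and stays as it is.

Now the bonds. C4-C2 forms. O6-C9 breaks. C5-O6 rises to a double bond, and C9-C1 rises to a double bond too. C4-C5 drops to a single bond. C1-C2 drops to a single bond. One bond forms and one breaks, all in the same step. What comes out is the ketone `Fc1cc(F)cc([C:5](=[O:6])[CH2:4][CH2:2][CH:1]=[CH2:9])c1`, with the terminal alkene now at C1 and C9.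

At the saddle point the reacting atoms form a ring of six atoms, and its shape is a chair. That saddle point and the minima on both sides were optimised at B3LYP-D3(BJ)/def2-SVP. Every other level is a single point on those geometries.

My questions are plain. How high is the barrier at the geometry's own level? What does each other level give for it? What does the dispersion term do?

I need a convention before any energy: what follows is electronic energy at B3LYP-D3(BJ)/def2-SVP in the gas phase wherever nothing else is named, with each barrier counted from the reactant at its lowest located minimum.

The step has a barrier of 23.9 kcal/mol in electronic energy above the reactant at its lowest located minimum at B3LYP-D3(BJ)/def2-SVP in the gas phase. I commit to that as my reference. Next I strip the dispersion term and keep the basis set, and I get a barrier of 28.0 kcal/mol in electronic energy above the reactant at its lowest located minimum at B3LYP/def2-SVP//B3LYP-D3(BJ)/def2-SVP in the gas phase. Then I keep the term and change the basis set, and I find a barrier of 23.3 kcal/mol in electronic energy above the reactant at its lowest located minimum at B3LYP-D3(BJ)/def2-TZVP//B3LYP-D3(BJ)/def2-SVP in the gas phase. The remaining level yields a barrier of 28.6 kcal/mol in electronic energy above the reactant at its lowest located minimum at M06-2X/6-311+G(d,p)//B3LYP-D3(BJ)/def2-SVP in the gas phase.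

Now the reaction energies, same order. The geometry's own level has a reaction energy in electronic energy between the separate, relaxed molecules of the two sides at B3LYP-D3(BJ)/def2-SVP in the gas phase that comes to -20.1 kcal/mol. Then comes a reaction energy in electronic energy between the separate, relaxed molecules of the two sides at B3LYP/def2-SVP//B3LYP-D3(BJ)/def2-SVP in the gas phase that comes to -19.8 kcal/mol. After it stands a reaction energy in electronic energy between the separate, relaxed molecules of the two sides at B3LYP-D3(BJ)/def2-TZVP//B3LYP-D3(BJ)/def2-SVP in the gas phase that comes to -19.5 kcal/mol. The closing entry is a reaction energy in electronic energy between the separate, relaxed molecules of the two sides at M06-2X/6-311+G(d,p)//B3LYP-D3(BJ)/def2-SVP in the gas phase that comes to -19.2 kcal/mol.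

Now the shifts against my reference. On the dispersion term: at B3LYP-D3(BJ)/def2-SVP, in electronic energy, the D3(BJ) dispersion term lowers the barrier, counted from the reactant at its lowest located minimum, by 4.0 kcal/mol. On the basis set: in electronic energy in the gas phase, the change from B3LYP-D3(BJ)/def2-SVP to B3LYP-D3(BJ)/def2-TZVP//B3LYP-D3(BJ)/def2-SVP moves the barrier, counted from the reactant at its lowest located minimum, by 0.7 kcal/mol, which counts as about the same. For the remaining level, in electronic energy in the gas phase, the change from B3LYP-D3(BJ)/def2-SVP to M06-2X/6-311+G(d,p)//B3LYP-D3(BJ)/def2-SVP raises the barrier, counted from the reactant at its lowest located minimum, by 4.6 kcal/mol.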